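`C/[C:9](O)=[C:6](\[C:3](N)=O)[NH2:8]`

C3-C9 has to be made and C3-C6 has to be broken in the step `C/[C:9](O)=[C:6](\[C:3](N)=O)[NH2:8]>>C[C:9](O)([C:3](N)=O)[C-:6]=[NH2+:8]`. By its class are meant the steps of two public data sets, computed anew, that share its pattern of bonds formed, broken and changed in order between the same elements. The reactant is an acyclic molecule with one carbon-carbon double bond, C6-C9, and a heteroatom on each end of it: C9 carries a hydroxyl group beside a methyl group, and C6 carries the amino nitrogen N8 beside the carbonyl carbon C3. The molecule is thus at once an enol and an enamine. C3 belongs to a primary carboxamide group: it bears a doubly bonded oxygen and an amino group, and its remaining bond runs to C6. N8 bears two hydrogens, and no atom of the reactant carries a formal charge. The carboxamide group stays whole in this step and changes its point of attachment: C3 is bound to C6 in the reactant and to C9 in the product. Four bonds change: C3-C9 forms, C3-C6 breaks, C6-N8 rises to a double bond, and C6-C9 drops to a single bond. No hydrogen changes its atom, and the hydroxyl and methyl groups stay on C9. In the product C9 is a saturated carbon bearing the methyl group, the hydroxyl group, C3 and C6. C6 now has C9 and N8 as its two neighbours and is drawn with a formal negative charge, while N8 is drawn with a formal positive charge. At the saddle point three of the four labelled atoms form a ring, and a bond that changes lies outside it. Gas phase, electronic energies, barriers from the minimum at the reactant end of the path; the geometries come from B3LYP-D3(BJ)/def2-SVP. -0.7 kcal/mol: by so much this step's barrier moves from M06-2X/def2-TZVP, 59.9 kcal/mol, to ωB97M-V/def2-TZVP, 59.2 kcal/mol. Over 116 steps of the class, computed alike, that change has a median of -0.3 kcal/mol; its middle eight tenths run from -1.1 kcal/mol to +0.6 kcal/mol: this step lies inside that span. Between M06-2X/def2-TZVP and ωB97M-V/def2-TZVP the class's median move is small, -0.3 kcal/mol: on a next step of this class computed alike it is the allowance that counts: 0.9 kcal/mol around the barrier at M06-2X/def2-TZVP with the median added, as in eight of ten or more of these steps. This step's own sum, 59.6 kcal/mol, misses its barrier at ωB97M-V/def2-TZVP by 0.4 kcal/mol: within the allowance; taken as it is, the barrier at M06-2X/def2-TZVP misses that at ωB97M-V/def2-TZVP by 0.7 kcal/mol; this step is itself among the 116 steps counted.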